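`Cl[C:1]1=[CH:6][CH:7]=[CH:3]CC1.O=C[CH:9]=[CH2:2]>>O=C[C@@H:9]1[C@H:3]2CC[C@:1](Cl)([CH:6]=[CH:7]2)[CH2:2]1`

`Cl[C:1]1=[CH:6][CH:7]=[CH:3]CC1.NC(=O)[CH:9]=[CH2:2]>>NC(=O)[C@H:9]1[C@@H:3]2CC[C@@:1](Cl)([CH:6]=[CH:7]2)[CH2:2]1`

The two reactions shown share their class: either one, taken from left to right as drawn, is a Diels-Alder reaction.

One group changes between the two drawings: a formyl group in the formyl member, a carbamoyl group in the carbamoyl member. On the left-hand side of each reaction stand two molecules: a six-membered carbon ring with chlorine on C1 and double bonds at C1-C6 and C7-C3, and an open-chain partner with the double bond C2-C9, C2 being its methylene end. On the right-hand side stands one bridged molecule. C1 and C3 are its bridgeheads, and three two-carbon bridges link them: C6 and C7 in one, C2 and C9 in another, and the two methylene carbons of the starting ring in the third. C1-C2 and C3-C9 form; the left-hand side has neither. C1-C6, C7-C3 and C2-C9 each drop to a single bond, and C6-C7 rises to a double bond. The changed group sits on C9 on both sides, directly on an atom whose bonds change: at one end of the double bond on the left-hand side, and on a bridge carbon bonded to C2 and C3 on the right-hand side.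

Neither the kind of energy nor the medium changes: each number is an electronic reaction energy in the gas phase; lower means more negative or less positive, and a lower member is named only where the two differ by more than 1.0 kcal/mol; a reaction energy is, for both members, the difference between the separate, relaxed molecules of the two sides, left-hand side subtracted from right-hand side; reactants and products keep the structures optimised at B3LYP-D3(BJ)/def2-SVP, at whichever level their energy is computed. The formyl member has a reaction energy of -35.4 kcal/mol at B3LYP-D3(BJ)/def2-SVP, the carbamoyl member one of -36.7 kcal/mol; the carbamoyl member's reaction energy is the lower of the two, by 1.3 kcal/mol. At B3LYP-D3(BJ)/def2-TZVP the reaction energy of the formyl member is -27.4 kcal/mol and that of the carbamoyl member -28.9 kcal/mol, so that the carbamoyl member lies 1.5 kcal/mol lower. On paper, the carbamoyl member's reaction forwards and the formyl member's backwards add up to an exchange, whose energy is the carbamoyl member's reaction energy less the formyl member's. As the level changes, the formyl member's reaction energy shifts by +8.0 kcal/mol, the carbamoyl member's by +7.8 kcal/mol; with its sign, the difference is -1.3 kcal/mol before and -1.5 kcal/mol after the change, 0.2 kcal/mol apart. From 3,825 reactions of this class 3,580 pairs were formed and counted: the median sizes are 7.7 kcal/mol for the shift of a reaction energy and 0.4 kcal/mol for the change of a difference; in eight pairs out of ten the change stays at 0.9 kcal/mol or less; a lower member can be named at B3LYP-D3(BJ)/def2-SVP in 2,304 pairs: at B3LYP-D3(BJ)/def2-TZVP the same member is lower in 2,049, the other in 27, and the call is too close in 228; that count includes this pair. Looking ahead to the next pair of this class, take the difference as it stands at B3LYP-D3(BJ)/def2-SVP and use that value at B3LYP-D3(BJ)/def2-TZVP: eight pairs out of ten stay within 0.9 kcal/mol; the lower member stays the lower in 2,049 of 2,304 pairs that can be ranked; one reaction energy alone shifts by 7.7 kcal/mol in the median, at least double the 0.4 kcal/mol of a difference; the accuracy of either level is not what these counts test. This pair's own difference changes by 0.2 kcal/mol between the two settings, within the rule's 0.9 kcal/mol; at B3LYP-D3(BJ)/def2-SVP as at B3LYP-D3(BJ)/def2-TZVP, the lower reaction energy belongs to the carbamoyl member.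

How often such an estimate holds was counted on some computed cases of the class; for further cases it may hold less often.

The reaction energies are better taken from ωB97M-V/def2-TZVP, which on the same geometries gives -37.9 kcal/mol for the formyl member and -39.2 kcal/mol for the carbamoyl member.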